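`CC(=O)N(C)[C:5]([S:6][CH2:8][CH:9]=[CH2:4])=[CH2:2]`

Six atoms carry every change in this step, and at the saddle point they close into a ring: C2, C5, S6, C8, C9 and C4. The calculation finds this ring of reacting atoms in a boat shape.

What is bonded to what at the start? In `CC(=O)N(C)[C:5]([S:6][CH2:8][CH:9]=[CH2:4])=[CH2:2]`, C5 holds three things: the methylene end C2 through a double bond, the sulfur S6, and the nitrogen of the N-methylacetamide group. S6 is tied on its other side to C8, and C8 leads on to C9, which is doubly bonded to the terminal carbon C4. The two ends of the chain, C2 and C4, have no bond to each other.

Which bonds must change to reach `CC(=O)N(C)[C:5](=[S:6])[CH2:2][CH2:4][CH:9]=[CH2:8]`? C2-C4 forms and S6-C8 breaks. Around them the double bonds change places. C5-S6 rises to a double bond and C2-C5 drops to a single bond. C8-C9 rises to a double bond and C9-C4 drops to a single bond. The amide part on C5 is drawn the same on both sides.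

Where do the geometries come from? The saddle point and the minima on both sides were optimised at B3LYP-D3(BJ)/def2-SVP in the gas phase, and every other level is a single point on those structures. As for the convention, what follows is electronic energy at B3LYP-D3(BJ)/def2-SVP in the gas phase wherever nothing else is named, with each barrier counted from the reactant at its lowest located minimum.

How much does the barrier of this one saddle point depend on the level that is named with it? Two levels with the same functional name come up to begin with. Going from B3LYP-D3(BJ)/def2-SVP to B3LYP/6-31G(d)//B3LYP-D3(BJ)/def2-SVP, in electronic energy in the gas phase, moves the barrier, counted from the reactant at its lowest located minimum, by 0.8 kcal/mol, which counts as about the same (this shift includes the effect of dropping the dispersion correction). With the other basis set, going from B3LYP-D3(BJ)/def2-SVP to B3LYP-D3(BJ)/def2-TZVP//B3LYP-D3(BJ)/def2-SVP, in electronic energy in the gas phase, moves the barrier, counted from the reactant at its lowest located minimum, by 0.5 kcal/mol, which counts as about the same.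

What do the three remaining levels do? Going from B3LYP-D3(BJ)/def2-SVP to M06-2X/6-31G(d)//B3LYP-D3(BJ)/def2-SVP, in electronic energy in the gas phase, raises the barrier, counted from the reactant at its lowest located minimum, by 4.2 kcal/mol. Next, going from B3LYP-D3(BJ)/def2-SVP to PBE0-D3(BJ)/def2-SVP//B3LYP-D3(BJ)/def2-SVP, in electronic energy in the gas phase, raises the barrier, counted from the reactant at its lowest located minimum, by 1.6 kcal/mol. Finally, going from B3LYP-D3(BJ)/def2-SVP to ωB97X-D/def2-SVP//B3LYP-D3(BJ)/def2-SVP, in electronic energy in the gas phase, raises the barrier, counted from the reactant at its lowest located minimum, by 6.7 kcal/mol.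

How high, then, is the barrier itself at each of these levels? Spelled out level by level, with the saddle point and the minima on both sides kept as optimised at B3LYP-D3(BJ)/def2-SVP, the barrier in electronic energy above the reactant at its lowest located minimum in the gas phase comes to 23.2 kcal/mol at B3LYP-D3(BJ)/def2-SVP, 22.4 kcal/mol at B3LYP/6-31G(d), 23.7 kcal/mol at B3LYP-D3(BJ)/def2-TZVP, 27.4 kcal/mol at M06-2X/6-31G(d), 24.7 kcal/mol at PBE0-D3(BJ)/def2-SVP and 29.9 kcal/mol at ωB97X-D/def2-SVP.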